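How high is the barrier to turning the ring in this molecule? Start with the drawing.

`n1[c:9]([n:6]([c:8](c2c1cccc2)=[S:4])-[c:1]1[c:3]([F:7])ccc[c:10]1[F:2])[S:5]C`

The source of coordinates and energies is the neural network potential OrbMol v2. What do you see? A benzene ring is fused to a ring holding N6 and a second nitrogen, and N6 carries a phenyl ring through the bond N6-C1. Put your finger on that bond, hold the fused core still in your mind, and let the phenyl ring swing. What kind of motion is this? No bond forms or breaks: this is a turn about the bond between two aromatic rings, through the flat form.

Which groups sit beside the hinge? Around N6-C1, C10 bears a fluorine, C3 bears a fluorine, C9 bears a sulfur substituent and C8 bears a sulfur substituent. Read those labels with care. S5 belongs to a methylthio group, with its methyl carbon pointing away from the ring, and S4 is doubly bonded to C8. F7 and F2 are the fluorines of the phenyl ring, and the remaining positions of that ring carry hydrogen.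

The drawing leaves you some questions. Which atoms meet as the phenyl ring swings through? Going through the plane brings C9 past C3 and C8 past C10. Does the opposite sense of the swing need its own account? One ring is symmetric about the axis in the drawing, so a turn in the opposite sense brings equivalent atoms together; it was not computed.

Now follow the shape along the path. How far does the hinge travel? The twist about N6-C1 passes from about 90° in the form it leaves to 6° in the transition state and to about 90° in the form it reaches. The dihedral angle C9-N6-C1-C10 measures -174° at the transition state. How near do the neighbours come on each edge? Where C9 passes C3, the nearest approach is S5···F7 at 2.74 Å. On the edge where C8 faces C10, the closest contact at the transition state is S4···F2 at 2.81 Å. Does the frame give way around the hinge? The angle C9-N6-C1 goes from 119° through 127° in the transition structure to 119°. N6-C1 runs from 1.43 Å through 1.41 Å at the transition state to 1.43 Å.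

Now you are ready for the energies, and for the answer to the opening question.

Counting starts at the starting minimum, in gas-phase electronic energy. The swing through the plane costs a barrier of 37.1 kcal/mol. The barrier comes from a single initial conformer. The end lies at 0.0 kcal/mol against the start, which counts as level. What stands behind these figures? The potential approximates ωB97M-V with def2-TZVPD.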